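`[H]/N=[CH:4]\[N:5](N)[C:3](N)=[CH2:1]`

The bonds to be made and broken, C4-C1 and N5-C4, belong to the step `[H]/N=[CH:4]\[N:5](N)[C:3](N)=[CH2:1]>>[H]/N=[CH:4]\[CH2:1]/[C:3](N)=[N:5]/N`. Steps of two public data sets, computed anew, with the same pattern of forming, breaking and order-changing bonds between the same elements make up its class.

The reactant is an open chain, and no ring is drawn in it. Its centre is N5, a nitrogen with three neighbours: C4, C3 and the nitrogen of an amino group. C4 is the carbon of an imine: it carries one hydrogen and a double bond to a nitrogen that bears one hydrogen, and that hydrogen is drawn on the same side of the double bond as N5. C3 carries a second amino group and is joined by a double bond to C1, a methylene end. N5, C3 and C1 make a chain of three atoms, with the imine carbon attached at its nitrogen end.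

In the step, the imine unit passes from one end of that chain to the other: N5-C4 breaks and C4-C1 forms. N5-C3 rises to a double bond, and C3-C1 drops to a single bond. At the saddle point the reacting atoms form a ring of four atoms. No hydrogen changes its atom, and the two amino groups stay on C3 and N5.

The product is again an open chain. New in it are the C4-C1 bond, which makes C1 a methylene link between C4 and C3, and the N5-C3 double bond, drawn with C1 and the amino group of N5 on opposite sides. N5 now has two neighbours, C3 and its amino nitrogen, and C3 bears C1, an amino group and N5.

Counted from the minimum at the reactant end of the path: electronic energies, gas phase, geometries from B3LYP-D3(BJ)/def2-SVP throughout. -1.2 kcal/mol: by so much this step's barrier moves from M06-2X/def2-TZVP, 47.5 kcal/mol, to ωB97M-V/def2-TZVP, 46.3 kcal/mol. Eight of ten of the 196 steps of its class computed alike show a move between -2.2 kcal/mol and 0.0 kcal/mol, with a median of -1.6 kcal/mol: this step lies inside that span. In eight of ten or more of these steps the class's median, added to the barrier at M06-2X/def2-TZVP, gave the barrier at ωB97M-V/def2-TZVP to within 1.6 kcal/mol: on a next step of the class computed alike allow for that much. For this step the sum is 45.9 kcal/mol and the barrier at ωB97M-V/def2-TZVP 46.3 kcal/mol: 0.4 kcal/mol apart, within the allowance; with nothing added the two barriers lie 1.2 kcal/mol apart; this step is itself among the 196 steps counted.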